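Let us put the step on the board and read it slowly: `COC[C:5]#[N+:3][S-:8].C/[N:4]=[CH:9]/CC(F)(F)F>>COC[C:5]1=[N:3][S:8][N:4](C)[C@H:9]1CC(F)(F)F`. Start with the molecule on the left. A methoxymethyl group sits on C5, so the ether oxygen stands one carbon away from the reacting carbon. From C5 the chain runs through N3 to S8, and the sulfur carries nothing beyond its bond to N3. The formal charges are drawn as plus on N3 and minus on S8. Now the imine on the right of the plus sign. A methyl group sits on N4, while C9 carries one hydrogen and a trifluoroethyl group, which puts a methylene carbon between C9 and the trifluoromethyl group.

The step drawn here, read from left to right, is a 1,3-dipolar cycloaddition of a nitrile sulfide to an imine. This way round is one of two ways in which these two partners could add; calculation alone does not settle which way such partners take in an experiment.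

What do the drawn structures demand? Two bonds form, C5-C9 and S8-N4. The product as drawn holds a five-membered ring. Going round it, we meet C5, N3, S8, N4 and C9, and the formal charges of the left-hand molecule are gone. C9-N4 drops to a single bond, and C5-N3 is drawn triple on the left and double on the right. C9 is drawn as a stereocentre in the product, still carrying its hydrogen and its trifluoroethyl group.

We now take the path from the reactant end, with two pairs of atoms to watch: C5 with C9, and S8 with N4. Our energies come with a convention: unless something else is named, an energy here is an electronic energy at B3LYP-D3(BJ)/def2-SVP in the gas phase and a barrier is counted from the complex of the two partners. Our bonds come with one too: by bond order is meant the Wiberg bond order in the IAO basis, by charge the IAO charge.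

Where does the transition state lie? The transition state is reached at 39% of the stretch of the path in which the bonds change. We look there at the two pairs of atoms on the board, C5 with C9 and S8 with N4: the point at 39% of the stretch of the path in which the bonds change has an electronic energy at B3LYP-D3(BJ)/def2-SVP in the gas phase of 18.7 kcal/mol above the complex of the two partners, with 2.10 Å for C5-C9 (bond order 0.37), 2.59 Å for S8-N4 (0.29). How high is the barrier? The calculation gives an 18.7 kcal/mol barrier at B3LYP-D3(BJ)/def2-SVP in the gas phase, in electronic energy, above the complex of the two partners. Right beside it stands a 21.9 kcal/mol barrier at ωB97M-V/def2-TZVP//B3LYP-D3(BJ)/def2-SVP in the gas phase, in electronic energy, above the complex of the two partners. How far have the two forming bonds come at that saddle point? The two forming bonds have made 34% of their change in bond order at the transition state, on average: by that measure (under 40% early, over 60% late) it is early; where it lies on the way, in per cent of the stretch, is another measure. Along the path the bonds change in one stage.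

We then go on along the path and return to C5-C9 and S8-N4: the point at 99% of the stretch of the path in which the bonds change has an electronic energy at B3LYP-D3(BJ)/def2-SVP in the gas phase of 12.6 kcal/mol below the complex of the two partners, with 1.55 Å for C5-C9 (bond order 0.95), 1.98 Å for S8-N4 (0.85). The point at 99% of that stretch is not the path's end: its energy stands 9.0 kcal/mol above the minimum at the product end of the path. The step has a reaction energy of -21.6 kcal/mol at B3LYP-D3(BJ)/def2-SVP in the gas phase, in electronic energy, between the minima at the two ends of the path. With the geometries unchanged, a better level, ωB97M-V/def2-TZVP, gives this step a reaction energy of -32.4 kcal/mol.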